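A: `[H]/N=[C:15](/[N:10]=[C:13](/C)[C:9](C)=[O:14])[NH2:3]>>C[C:9]1([NH2:3])[O:14][C:13]1(C)[N:10]=[C:15]=N` is the first reaction and `C([CH:7]=[O:11])[CH2:4][CH:6]=[O:16]>>C1[C@@H:7]([OH:11])[O:16][CH:6]=[CH:4]1` is the second. How near to each other do the barriers lie, that of an amino group migrating while an epoxide closes and that of a hydrogen migrating while a dialdehyde closes to a cyclic hemiacetal, in electronic energy and again in the final free energy?

B: Begin with the imino ketone `[H]/N=[C:15](/[N:10]=[C:13](/C)[C:9](C)=[O:14])[NH2:3]` and name the groups on C15.

A: C15 carries three nitrogens: an imino nitrogen with one hydrogen, doubly bonded; the amino group N3; and N10, singly bonded. N10 is in turn doubly bonded to C13, an imine carbon with a methyl group. C13 is joined to C9, the carbon of a methyl ketone, whose oxygen is O14. Read along the chain, N3, C15, N10, C13, C9 and O14 stand in a row of six atoms.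

B: Say what becomes of N3.

A: C15-N3 breaks and C9-N3 forms: the amino group leaves the carbon with three nitrogens and ends on the former ketone carbon. C13-O14 forms, which closes a ring of three atoms, C9, O14 and C13. C9-O14 drops to a single bond, C13-N10 drops to a single bond, and C15-N10 rises to a double bond.

B: The product `C[C:9]1([NH2:3])[O:14][C:13]1(C)[N:10]=[C:15]=N` then has an epoxide, and a cumulated unit at C15.

A: Each epoxide carbon keeps its methyl group; C9 bears the amino group besides, and C13 bears N10. C15 is now doubly bonded on both sides, to N10 and to the nitrogen that still holds its hydrogen: a carbodiimide. The ketone and the imine of the start are gone. All nine bonds to hydrogen, six in the two methyl groups, two on N3 and one on the imino nitrogen, stand unchanged on both sides of the arrow.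

B: Now the dialdehyde `C([CH:7]=[O:11])[CH2:4][CH:6]=[O:16]`, beginning at C4.

A: It is a chain of four carbons with an aldehyde group at each end, C7 with O11 and C6 with O16. C4 is the methylene carbon next to C6, and H4 is one of its two hydrogens; the other methylene carbon, next to C7, keeps all its bonds. There are six bonds to hydrogen, every one of them to carbon. C4-H4 breaks and O11-H4 forms: the hydrogen passes from carbon to the oxygen of the aldehyde at the other end. O16-C7 forms and closes a ring of five atoms: C7, O16, C6, C4 and the methylene carbon next to C7. C6-C4 rises to a double bond, O16-C6 drops to a single bond and C7-O11 drops to a single bond.

B: In `C1[C@@H:7]([OH:11])[O:16][CH:6]=[CH:4]1` both aldehyde groups are gone, then.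

A: C7 now bears a hydroxyl group, O11 with the former H4, and the ring oxygen O16: a cyclic hemiacetal. C6 and C4 make an enol ether with O16.

B: Put the two side by side; is any group shared?

A: The carbonyl group is. In each reaction a carbonyl oxygen ends as the ether oxygen of a new ring. In each, two bonds form and one breaks, three others change between single and double, and the reacting atoms form a ring of six at the saddle point. The new ring as drawn has three atoms in the epoxide and five in the hemiacetal. What migrates is a nitrogen with its two hydrogens in one case and a bare hydrogen in the other. The imino ketone holds three nitrogens and one oxygen, the dialdehyde two oxygens and no nitrogen. On what travels and on how many molecules stand on each side, one or more of the bonds that form or break in the second reaction end at a hydrogen atom, in the first reaction none does; both start from one molecule and end as one.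

B: The amino group and the hydrogen each have a saddle point to cross; state the method.

A: The level is ωB97M-V/def2-TZVP on geometries from B3LYP-D3(BJ)/def2-SVP in the gas phase throughout; each barrier is counted from the minimum at the reactant end of the path. Temperature 298.15 K; zero-point and thermal terms from a frequency calculation at B3LYP-D3(BJ)/def2-SVP. From electronic energy to free energy, the first reaction's barrier in kcal/mol reads 44.0 (electronic energy), 43.5 (zero-point energy added), 42.6 (enthalpy), 45.3 (free energy, harmonic, 1 atm), 44.7 (free energy, low modes after Grimme, 1 M). From electronic energy to free energy, the second reaction's barrier in kcal/mol reads 44.5 (electronic energy), 43.0 (zero-point energy added), 42.0 (enthalpy), 44.2 (free energy, harmonic, 1 atm), 43.9 (free energy, low modes after Grimme, 1 M).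

B: One molecule goes in each time, the imino ketone here and the dialdehyde there.

A: From 1 atm to 1 M neither free-energy barrier moves: in each reaction one species becomes one saddle point. Apart from the standard state, the last step moves the first reaction's barrier by about -0.7 and the second's by about -0.3 kcal/mol: the low modes' treatment after Grimme.

B: Back to the opening question on the amino group and the hydrogen.

A: For the epoxide closure and the hemiacetal closure, the two barriers lie within 1.0 kcal/mol of each other at both ends of the series, in electronic energy and in free energy (low modes after Grimme, 1 M). N3 is the atom that travels, from C15 to C9: the first reaction's zero-point step, -0.5 kcal/mol, lies at the last tenth of the 117 reactions from one molecule with no hydrogen among the atoms whose bonds form or break, whose changing bonds close a ring of six: median -2.2, first and last tenth -3.9 and -0.5 kcal/mol. H4 travels from C4 to O11: among the 345 reactions from one molecule, where a hydrogen goes from carbon to oxygen, the zero-point step has a median of -4.1 and its first and last tenth at -5.2 and -2.9 kcal/mol: the second reaction's, -1.5 kcal/mol, lies above the last.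

B: Compare the two directly, the migrating amino group against the migrating hydrogen.

A: Adding zero-point energy moves the second reaction's barrier by -1.5 and the first reaction's by -0.5 kcal/mol: the second reaction's step is the lower by 1.0 kcal/mol.

B: Nine bonds to hydrogen in the imino ketone, six in the dialdehyde: see whether the stretches keep count.

A: Counted along the drawn bonds to hydrogen, above 2,500 cm-1 the first reaction has nine modes in the reactant and nine at the saddle point, the second six and five; in both the first count equals the number of bonds to hydrogen atoms.

B: The bond to keep in view is C4-H4, which breaks.

A: The modes above 2,500 cm-1 move the first reaction's barrier by -0.2 and the second's by -3.5 kcal/mol: the second reaction's part is the lower by 3.3 kcal/mol; all other modes together move the first's by -0.3 and the second's by +2.0 kcal/mol.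

B: The zero-point step is the lower where a hydrogen is among the atoms whose bonds form or break, as in 79 of 100 pairs of this kind.

A: The modes above 2,500 cm-1 are the stretches of the bonds to hydrogen; in the second reaction the one such bond that breaks has no stretch of that kind at the saddle point: it has become the motion over the barrier, which carries no zero-point energy: so the second reaction's barrier with zero-point energy falls.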